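Here is the step as drawn: `CC(=O)[C:5]#[N+:7][O-:6].c1coc([C:3]#[N:1])n1>>CC(=O)[c:5]1[n:7][o:6][c:3](-c2ncco2)[n:1]1`. Start with what hangs on the reacting atoms. In `CC(=O)[C:5]#[N+:7][O-:6]`, C5 carries an acetyl group, with the carbonyl carbon bonded straight to C5, and the methyl group sits one atom further out on that carbonyl carbon. C5 is triple-bonded to N7, and N7 is singly bonded to O6. N7 has the formal plus charge and O6 the formal minus charge. O6 is a bare end of the chain, with nothing on it beyond N7. The partner is `[N:1]#[C:3]c1ncco1`. Its atoms C3 and N1 make up the cyano group, and N1 is the other bare end, with nothing on it beyond C3. C3 is attached to an oxazole ring, at the ring carbon that lies between the ring oxygen and the ring nitrogen.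

The step drawn here, read from left to right, is a 1,3-dipolar cycloaddition of a nitrile oxide to a nitrile.

Two bonds form. C5-N1 joins the acetyl-bearing carbon to the nitrile nitrogen, and O6-C3 joins the oxygen to the nitrile carbon. At the saddle point the reacting atoms C5, N7, O6, C3 and N1 form a ring of five atoms. C5-N7 starts as a triple bond and drops to a double bond in the product written with localised bonds. N1-C3 also starts as a triple bond and drops to a double bond. N7 stays bonded to O6.

The product `CC(=O)[c:5]1[n:7][o:6][c:3](-c2ncco2)[n:1]1` has a new five-membered ring made of two carbons, two nitrogens and one oxygen. In it, C5 bears the acetyl group and C3 bears the oxazole ring.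

Electronic energies in the gas phase, barriers from the separated molecules; both levels on geometries from B3LYP-D3(BJ)/def2-SVP.

-4.8 kcal/mol: by so much this step's barrier moves from B3LYP/def2-SVP, 13.8 kcal/mol, to B3LYP-D3(BJ)/def2-SVP, 9.0 kcal/mol.

Of its class 63 steps are computed alike: for them that move has a median of -4.9 kcal/mol, and eight of ten lie between -5.7 kcal/mol and -4.2 kcal/mol: this step lies inside that span.

The barrier at B3LYP/def2-SVP with the class's median added came within 0.8 kcal/mol of the barrier at B3LYP-D3(BJ)/def2-SVP in eight of ten or more of these steps: allow for as much on a next step of the class.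

On this step itself 13.8 kcal/mol with the median added gives 8.9 kcal/mol, 0.1 kcal/mol from the 9.0 kcal/mol at B3LYP-D3(BJ)/def2-SVP: within that allowance; without the median added the miss is 4.8 kcal/mol; this step is one of the 63 steps counted.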